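Exam question: describe the path of the reaction `[N-:1]=[N+:5]=[O:3].C1COC(C[C:8]#[CH:2])O1>>C1COC(C[c:8]2[n:1][n:5][o:3][cH:2]2)O1` from the reactant end to the product end, and state the height of its barrier.

At the reactant end there are two molecules with no bond between them. One of them, `[N-:1]=[N+:5]=[O:3]`, is a chain of three atoms. N1 carries the formal negative charge, N5 in the middle carries the formal positive charge, and O3 sits at the other end of the chain. N1 is double-bonded to N5, and N5 is double-bonded to O3. The other, `C1COC(C[C:8]#[CH:2])O1`, has a terminal triple bond, C2-C8. C2 bears hydrogen, and C8 bears a methylene group. That methylene group is joined to a ring of five atoms, two of them oxygen.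

As drawn, from left to right, this step is a 1,3-dipolar cycloaddition of nitrous oxide to an alkyne.

Two bonds must form, O3-C2 and N1-C8. Each joins an end of the three-atom chain to an end of the triple bond. The product, `C1COC(C[c:8]2[n:1][n:5][o:3][cH:2]2)O1`, holds a new ring built from N1, N5, O3, C2 and C8. In it, O3 is bonded to N5 and C2, N1 is bonded to N5 and C8, and C2 keeps its hydrogen. C8 keeps the methylene group and, through it, the ring with the two oxygen atoms.

The route between these two drawn ends is what the calculation has to supply. What follows is electronic energy at B3LYP-D3(BJ)/def2-SVP in the gas phase, with each barrier counted from the complex of the two partners, wherever nothing else is named. The bond orders are of Wiberg's kind, in the IAO basis.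

Look at the pairs O3 with C2 and N1 with C8, the atoms of the two forming bonds. In the calculation, the point at 4% of the stretch of the path in which the bonds change has an electronic energy at B3LYP-D3(BJ)/def2-SVP in the gas phase of 18.7 kcal/mol above the complex of the two partners, with 2.39 Å for O3-C2 (bond order 0.07), 2.37 Å for N1-C8 (0.08).

Where does the transition state lie? The transition state comes at 33% of the stretch of the path in which the bonds change. How high does it stand? The calculation gives a barrier of 27.2 kcal/mol at B3LYP-D3(BJ)/def2-SVP in the gas phase, in electronic energy, above the complex of the two partners. Beside it stands a barrier of 31.2 kcal/mol at ωB97M-V/def2-TZVP//B3LYP-D3(BJ)/def2-SVP in the gas phase, in electronic energy, above the complex of the two partners. How far have the two forming bonds come at the transition state? The two forming bonds have made 27% of their change in bond order at the transition state, on average: by that measure (under 40% early, over 60% late) it is early; where it lies on the way, in per cent of the stretch, is another measure. Along the path the bonds change in one stage.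

What has become of O3-C2 and N1-C8 further along the stretch? The calculation finds that the point at 95% of the stretch of the path in which the bonds change has an electronic energy at B3LYP-D3(BJ)/def2-SVP in the gas phase of 30.0 kcal/mol below the complex of the two partners, with 1.44 Å for O3-C2 (bond order 1.07), 1.44 Å for N1-C8 (1.15). From the point at 95% of that stretch the energy has 12.4 kcal/mol yet to fall to the minimum at the product end of the path. The step has a reaction energy of -42.4 kcal/mol at B3LYP-D3(BJ)/def2-SVP in the gas phase, in electronic energy, between the minima at the two ends of the path.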